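The forecaster could see the drawn structures, the list of changing bonds, the level and the medium, and nothing that a calculation had produced: neither a length nor an energy. The reactant is `C[NH:5][C:4](C)(C)[N:1]=[O:9]` and the product is `C[NH:5][N+:1]([O-:9])=[C:4](C)C`. In the reactant the carbon C4 carries two methyl groups, the methylamino nitrogen N5 and the nitroso nitrogen N1, which is doubly bonded to O9. In the product N5 is bonded to N1, C4 is doubly bonded to N1, and the drawing puts a positive formal charge on N1 and a negative one on O9. Between the two drawings N5-N1 forms and C4-N5 breaks. The three atoms C4, N5 and N1 make up the ring of the transition state.

The forecaster pictured the step as a shift of the amino nitrogen from carbon to the nitroso nitrogen. It reasoned that the lone pair of N5 would attack N1 while the bond from C4 to N5 let go. To the forecaster the nitroso nitrogen was a ready acceptor for that lone pair. The forecaster thought that C4 would take on some cationic character as its bond to N5 lengthened, and that the two methyl groups would stabilise this. The forecaster argued that the methyl group on N5 would make the migrating nitrogen a better nucleophile. A three-membered transition state was expected to be costly, but the forecaster judged that these helping features would keep the cost down. The forecaster assumed that bond breaking had to run somewhat ahead of bond making, so it expected the breaking bond to be clearly stretched and the forming bond to be still long. The forecaster concluded that the transition state should be central.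

The RGD1 data set reports no path followed from this saddle point at a DFT level; it assigned the saddle point to this reaction with a trained classifier. The saddle point and the energies are the set's: electronic energies at B3LYP-D3/TZVP in the gas phase, each side as the set optimised it. Ours, at B3LYP-D3(BJ)/def2-SVP on the set's geometries, are the bond orders (Wiberg, IAO basis) and the IAO charges.

At the saddle point the calculation places N5-N1 at 1.94 Å and C4-N5 at 2.16 Å at the transition state. The bond orders there give an N5-N1 bond order of 0.45 and a C4-N5 bond order of 0.29. On how far each has come: N5-N1 has made 39% of its change in bond order, and C4-N5 has made 71% of its change in bond order. On the two changing bonds: C4-N5 is further along than N5-N1 at the transition state. The other two bonds of the reacting group show a C4-N1 bond order of 1.30 at the transition state and an N1-O9 bond order of 1.43. The charges of the ring atoms come out as C4 with a charge of 0.27 e, N5 with a charge of -0.37 e and N1 with a charge of 0.06 e. For the pair of bonds as a whole, on average the two forming and breaking bonds stand at 55% of their change in bond order.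

For the energies the calculation gives a 56.4 kcal/mol barrier above the reactant. The two sides differ by a 5.1 kcal/mol reaction energy. The way back has a reverse barrier of 51.2 kcal/mol above the product.

On the position of the transition state: the blind forecast that the transition state would be central holds: the saddle point is central. On the forming bond: the blind forecast of 1.80 Å for N5-N1 at the transition state is 0.14 Å shorter than the calculated value and counts as a hit. On the breaking bond: the forecast of 1.95 Å for C4-N5 is 0.21 Å shorter than the calculated value. On the height of the step: the blind forecast of 29.0 kcal/mol for the barrier lies 27.4 kcal/mol under the calculated value.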